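`C[C:3](C)=[CH:1][CH2:8][O:7][S@@:4](C)=O`

The ring in which the bonds change has five atoms at the saddle point, C3, C1, C8, O7 and S4, and it belongs to this step: `C[C:3](C)=[CH:1][CH2:8][O:7][S@@:4](C)=O>>C[C:3](C)([CH:1]=[CH2:8])[S@:4](C)(=O)=[O:7]`. As drawn, from left to right, this step is a [2,3] rearrangement of an allyl sulfinate to an allyl sulfone. In the reactant as drawn, C8 carries O7, O7 is bonded to S4, and S4 carries a methyl group and a doubly bonded oxygen. C3, with its two methyl groups, is joined to C1 by a double bond. The new bond is C3-S4, and C8-O7 breaks. In the same step C1-C8 rises to a double bond, C3-C1 drops to a single bond and O7-S4 rises to a double bond. S4 in the product therefore bears two doubly bonded oxygens, a methyl group and C3.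

The saddle point and the minima on both sides were optimised at B3LYP-D3(BJ)/def2-SVP in the gas phase, and each further level is a single point on those structures. Two questions stay open. How high does the saddle point stand above the reactant at each level? And by how much does the barrier at each single-point level differ from the barrier at the level of the optimisation?

Unless the sentence names something else, read every energy as electronic energy at B3LYP-D3(BJ)/def2-SVP in the gas phase and every barrier as measured from the reactant at its lowest located minimum. For the optimised structures themselves, the calculation gives a 34.2 kcal/mol barrier in electronic energy above the reactant at its lowest located minimum at B3LYP-D3(BJ)/def2-SVP in the gas phase. The first single point yields a 39.8 kcal/mol barrier in electronic energy above the reactant at its lowest located minimum at M06-2X/6-311+G(d,p)//B3LYP-D3(BJ)/def2-SVP in the gas phase. The second single point comes to a 41.0 kcal/mol barrier in electronic energy above the reactant at its lowest located minimum at ωB97X-D/def2-SVP//B3LYP-D3(BJ)/def2-SVP in the gas phase.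

What separates the two ends of the step? The optimised minima carry a reaction energy of 3.6 kcal/mol in electronic energy between the reactant and the product, each at its lowest located minimum at B3LYP-D3(BJ)/def2-SVP in the gas phase. The first single point yields a reaction energy of 0.3 kcal/mol in electronic energy between the reactant and the product, each at its lowest located minimum at M06-2X/6-311+G(d,p)//B3LYP-D3(BJ)/def2-SVP in the gas phase. The second single point comes to a reaction energy of 1.6 kcal/mol in electronic energy between the reactant and the product, each at its lowest located minimum at ωB97X-D/def2-SVP//B3LYP-D3(BJ)/def2-SVP in the gas phase.

Now the barrier again, set beside its value at the level of the optimisation. Going from B3LYP-D3(BJ)/def2-SVP to M06-2X/6-311+G(d,p)//B3LYP-D3(BJ)/def2-SVP, in electronic energy in the gas phase, raises the barrier, counted from the reactant at its lowest located minimum, by 5.6 kcal/mol. For the second single point, going from B3LYP-D3(BJ)/def2-SVP to ωB97X-D/def2-SVP//B3LYP-D3(BJ)/def2-SVP, in electronic energy in the gas phase, raises the barrier, counted from the reactant at its lowest located minimum, by 6.8 kcal/mol. Outside that comparison, ωB97M-V/def2-TZVP, which benchmarks usually find more accurate, gives this step a barrier of 34.5 kcal/mol and a reaction energy of -10.8 kcal/mol on the same geometries. In electronic energy the step is therefore downhill, not uphill.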